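Question: for the loss of dihydrogen from `[CH3:9][N:7]1C[C@H:4]1C#N`, how high is the barrier, and how far does the number differ among the levels applied to one set of optimised structures?

Answer. The bonds to be made and broken are these: H9-H4 forms, C9-H9 breaks and C4-H4 breaks. With labels, the step is `N#C[C@@H:4]1C[N:7]1[CH3:9]>>N#C[C:4]1=[N+:7]([CH2-:9])C1.[H][H]`. H9 belongs to the methyl group on the ring nitrogen N7. H4 sits on C4, the ring carbon that also bears the cyano group. C9 and C4 are both bonded to N7, so the two hydrogens leave from two carbons that share one neighbour. The ring of the starting molecule has three members, and it is still closed in `[CH2-:9][N+:7]1=[C:4](C#N)C1`. In that product, as drawn, C4 and N7 are joined by a double bond, N7 carries a formal positive charge, and C9 is left as a methylene end with a formal negative charge. The other product is `[H][H]`.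

What does it cost to take two hydrogens off in this way? What does the dispersion term contribute? What do the remaining levels give as single points on the same structures? An energy needs its convention: the level is B3LYP-D3(BJ)/def2-SVP in the gas phase and the energies are given in electronic energy, unless something else is named; a barrier is counted from the minimum at the reactant end of the path.

At the geometry's own level the calculation finds a 77.4 kcal/mol barrier in electronic energy above the minimum at the reactant end of the path at B3LYP-D3(BJ)/def2-SVP in the gas phase. The product side lies at a 63.6 kcal/mol reaction energy in electronic energy between the minima at the two ends of the path at B3LYP-D3(BJ)/def2-SVP in the gas phase.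

Next comes the same level with the dispersion term left out, which yields a 79.0 kcal/mol barrier in electronic energy above the minimum at the reactant end of the path at B3LYP/def2-SVP//B3LYP-D3(BJ)/def2-SVP in the gas phase. As for that term itself, at B3LYP-D3(BJ)/def2-SVP, in electronic energy, the D3(BJ) dispersion term lowers the barrier, counted from the minimum at the reactant end of the path, by 1.5 kcal/mol. For the two ends of the path this single point has a 63.3 kcal/mol reaction energy in electronic energy between the minima at the two ends of the path at B3LYP/def2-SVP//B3LYP-D3(BJ)/def2-SVP in the gas phase.

Two levels with the other basis set remain. One of them returns an 87.2 kcal/mol barrier in electronic energy above the minimum at the reactant end of the path at M06-2X/def2-TZVP//B3LYP-D3(BJ)/def2-SVP in the gas phase. Against the starting value, in electronic energy in the gas phase, the change from B3LYP-D3(BJ)/def2-SVP to M06-2X/def2-TZVP//B3LYP-D3(BJ)/def2-SVP raises the barrier, counted from the minimum at the reactant end of the path, by 9.8 kcal/mol. Its companion number is a 69.8 kcal/mol reaction energy in electronic energy between the minima at the two ends of the path at M06-2X/def2-TZVP//B3LYP-D3(BJ)/def2-SVP in the gas phase.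

The remaining single point comes out as an 87.8 kcal/mol barrier in electronic energy above the minimum at the reactant end of the path at ωB97M-V/def2-TZVP//B3LYP-D3(BJ)/def2-SVP in the gas phase. Beside it stands a 73.0 kcal/mol reaction energy in electronic energy between the minima at the two ends of the path at ωB97M-V/def2-TZVP//B3LYP-D3(BJ)/def2-SVP in the gas phase. Set against the geometry's own level, in electronic energy in the gas phase, the change from B3LYP-D3(BJ)/def2-SVP to ωB97M-V/def2-TZVP//B3LYP-D3(BJ)/def2-SVP raises the barrier, counted from the minimum at the reactant end of the path, by 10.4 kcal/mol.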